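Start with what is drawn, and trust nothing else yet. One reaction is `COc1cccc(/[CH:6]=[CH:9]/[CH2:4][B:1](Cl)Cl)c1>>COc1cccc([C@@H:6]([CH:9]=[CH2:4])[B:1](Cl)Cl)c1`, and the other is `C[Si](C)(C)/[CH:6]=[CH:9]/[CH2:4][B:1](Cl)Cl>>C[Si](C)(C)[C@H:6]([CH:9]=[CH2:4])[B:1](Cl)Cl`. In both, B1 carries two chlorines and sits on the methylene carbon C4, C4 is joined to C9, and C9 is double-bonded to C6. C6 bears the 3-methoxyphenyl ring in one member and the trimethylsilyl group in the other. B1-C6 forms and B1-C4 breaks, while C4-C9 rises to a double bond and C9-C6 drops to a single bond. The one group that differs therefore stands on an atom that gains a bond to boron.

What might such a group do to the barrier? One would expect the aryl ring of the 3-methoxyphenyl member to conjugate with the alkene and to stabilise the reactant. That conjugation should fade as C6 takes up the boron, and the transition state should keep only part of it. The forecaster reasoned that this barrier would start from an unusually well-stabilised reactant. The forecaster expected silicon to give the alkene of the other member scant stabilisation. It also expected the adjacent silicon to stabilise the bridged transition state. The forecaster concluded that the trimethylsilyl member would have the lower barrier, and it guessed a size for the gap.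

Now to the energies: the level is ωB97M-V/def2-TZVP//B3LYP-D3(BJ)/def2-SVP in the gas phase, the energies are given in electronic energy and a barrier is counted from the reactant at its lowest located minimum, unless something else is named. The blind forecast that the trimethylsilyl member would have the lower barrier holds: the barrier in electronic energy above the reactant at its lowest located minimum at ωB97M-V/def2-TZVP//B3LYP-D3(BJ)/def2-SVP in the gas phase for the 3-methoxyphenyl member, 22.0 kcal/mol, is higher than that for the trimethylsilyl member, 19.0 kcal/mol. On the size of the gap, the blind forecast of 3.0 kcal/mol for the gap by which the trimethylsilyl member would lie below the other, both barriers taken in electronic energy above the reactant at its lowest located minimum at ωB97M-V/def2-TZVP//B3LYP-D3(BJ)/def2-SVP in the gas phase, came out exactly right, which counts as a hit. The barrier in electronic energy above the reactant at its lowest located minimum at ωB97M-V/def2-TZVP//B3LYP-D3(BJ)/def2-SVP in the gas phase of the 3-methoxyphenyl member lies 3.0 kcal/mol above that of the trimethylsilyl member.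

A barrier is one number; what has to be known next is how each bond stands at the saddle point. Charges are IAO charges and bond orders are Wiberg bond orders in the IAO basis, at B3LYP-D3(BJ)/def2-SVP. The group sits on C6. The bond to ask about next is B1-C6, then B1-C4. Does the bond forming at C6 differ between the members? The two members are about the same in the B1-C6 distance, the charge on B1 and the charge on C4, all at the transition state. That leaves B1-C4, at the other end of the chain. B1-C4 at the transition state of the trimethylsilyl member, 1.84 Å, is shorter than that bond at the transition state of the 3-methoxyphenyl member, 1.91 Å. How do the two bonds stand against each other within one member? At the transition state of the trimethylsilyl member, B1-C6 is further along than B1-C4. B1-C6 is further along than B1-C4 at the transition state of the 3-methoxyphenyl member. Where on the path does the saddle point lie? The transition state is central in both members. What sits on C6 itself, the atom that carries the group? The charge on C6 at the transition state of the 3-methoxyphenyl member, -0.19 e, is more positive than that at the transition state of the trimethylsilyl member, -0.47 e. And where does the step end, once the double bond stands between C4 and C9? The reaction energy in electronic energy between the reactant and the product, each at its lowest located minimum at ωB97M-V/def2-TZVP//B3LYP-D3(BJ)/def2-SVP in the gas phase for the 3-methoxyphenyl member, 4.1 kcal/mol, is higher than that for the trimethylsilyl member, -4.9 kcal/mol.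

And the B1-C4 distance at the transition state: does it go along with the barrier?

In this pair the lower barrier in electronic energy above the reactant at its lowest located minimum at ωB97M-V/def2-TZVP//B3LYP-D3(BJ)/def2-SVP in the gas phase goes with the shorter B1-C4 distance at the transition state.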